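For the step `C[BH-:6](C)[O+:8]=[C:7]1CCCC1>>C[B:6](C)[O:8][CH:7]1CCCC1`, which bonds change between which atoms, and what barrier does the calculation find for it?

The bond H6-C7 has to be made and the bond B6-H6 has to be broken. As drawn, from left to right, this step is a hydride shift from boron to carbon in the Lewis adduct of a borane and a carbonyl compound.

In the reactant, B6 carries four substituents: two methyl groups, the hydrogen H6 and the oxygen O8. B6 has a formal negative charge. O8 is bonded to two atoms, to B6 by a single bond and to C7 by a double bond, and it has a formal positive charge. The molecule as a whole is neutral. C7 is a member of a five-membered ring of carbon atoms, and the other four ring members are methylene groups. C7 therefore has three neighbours, two ring carbons and O8, and it bears no hydrogen. B6 and C7 have no bond between them, and O8 stands in the chain that links them. H6 has to pass from one end of that chain to the other.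

Of the bonds that the step touches, one forms and one breaks, and these are the two named above. C7-O8 drops to a single bond in the same step. B6-O8 is drawn as a single bond on both sides of the arrow. The two methyl groups on B6 and the four methylene groups of the ring stand as drawn on both sides.

In the product `C[B:6](C)[O:8][CH:7]1CCCC1`, C7 bears the former H6 beside O8 and its two ring neighbours. B6 has three substituents, the two methyl groups and O8, and O8 has two single bonds. B6 and O8 are formally uncharged.

Both barriers are electronic energies in the gas phase, counted from the reactant at its lowest located minimum, on geometries from B3LYP-D3(BJ)/def2-SVP. This step's barrier is 13.2 kcal/mol at B3LYP-D3(BJ)/def2-SVP and 13.1 kcal/mol at B3LYP-D3(BJ)/def2-TZVP: it moves by -0.1 kcal/mol. The 120 steps of its class computed alike show -0.8 kcal/mol in the median for that change, eight of ten between -1.4 kcal/mol and -0.3 kcal/mol: this step lies over the upper end of that span. A next step of this class computed alike: its barrier at B3LYP-D3(BJ)/def2-SVP plus the class's median, give or take 0.6 kcal/mol, is what to expect at B3LYP-D3(BJ)/def2-TZVP: it held in eight of ten or more of these steps. For this step the sum did not come within the allowance: 12.4 kcal/mol, 0.7 kcal/mol from its barrier at B3LYP-D3(BJ)/def2-TZVP; taken as it is, the barrier at B3LYP-D3(BJ)/def2-SVP misses that at B3LYP-D3(BJ)/def2-TZVP by 0.1 kcal/mol; this step is itself among the 120 steps counted.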